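`O=S(=O)(c1ccccc1)[N:9]=[N+:7]=[N-:6].C[C:8]#[C:2]Br`

What does this step join to what, and what stands at each reacting atom? A benzenesulfonyl group sits on N9 of the azide, with bromine on C2 and a methyl group on C8 of the alkyne, as drawn in `O=S(=O)(c1ccccc1)[N:9]=[N+:7]=[N-:6].C[C:8]#[C:2]Br>>C[c:8]1[n:6][n:7][n:9](S(=O)(=O)c2ccccc2)[c:2]1Br`.

The step drawn here, read from left to right, is a 1,3-dipolar cycloaddition of an azide to an alkyne.

The left side holds two separate molecules. One is benzenesulfonyl azide: a sulfur with two oxygens and a phenyl ring, bound to the nitrogen chain N9, N7, N6. In that chain N7 bears a formal plus charge and the terminal N6 a formal minus charge. The other is bromopropyne, a chain of three carbons: the methyl carbon, then C8, then C2, with the triple bond C2-C8 and bromine at the end of the chain. The right side holds one molecule, a triazole. Its ring of five atoms runs C8, N6, N7, N9, C2 and closes back on C8, with three nitrogens in a row and two neighbouring carbons, and the molecule bears no formal charges. Two bonds are new. N9-C2 forms between the nitrogen that bears sulfur and the carbon that bears bromine. N6-C8 forms between the terminal nitrogen and the carbon that bears the methyl group. No drawn bond between two atoms is gone. C2-C8, triple on the left, is a ring bond on the right. N9-N7 and N7-N6, chain bonds on the left, are ring bonds on the right.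

Electronic energies in the gas phase are used throughout; one set of geometries, optimised at B3LYP-D3(BJ)/def2-SVP, serves both levels; each reaction energy is taken between the separate, relaxed molecules of the two sides. For this step the calculation gives a reaction energy of -56.4 kcal/mol at B3LYP/def2-SVP and of -65.6 kcal/mol at B3LYP-D3(BJ)/def2-SVP; that is a shift of -9.2 kcal/mol. Among the 427 steps counted for this class, the shift has its median at -6.7 kcal/mol; -8.2 kcal/mol to -5.3 kcal/mol holds eight of ten; this step is among those counted and lies under that span. On a further step of the class, its reaction energy at B3LYP/def2-SVP less 6.7 kcal/mol stands for the one at B3LYP-D3(BJ)/def2-SVP, usually to within 1.5 kcal/mol, as far as that span reaches from the median; it is the shift's spread that the margin measures: how near either level comes to the true value is another matter. This step by the rule: -56.4 kcal/mol less 6.7 kcal/mol comes to -63.1 kcal/mol, against -65.6 kcal/mol at B3LYP-D3(BJ)/def2-SVP; the difference, 2.5 kcal/mol, is outside the margin.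

How often such an estimate holds was counted on some computed cases of the class; for further cases it may hold less often.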